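For the reaction `FC(F)(F)[C:8]#[N+:4][O-:9].CCS(=O)(=O)[C:1]#[N:3]>>CCS(=O)(=O)[c:1]1[o:9][n:4][c:8](C(F)(F)F)[n:3]1`, how far along its path does the saddle point lie, how does that position go with the reaction energy, and where does this step stand among the steps of its class?

Two bonds form, C8-N3 and O9-C1. No bond has to break outright: every pair of atoms bonded on the left stays bonded on the right. What gives way is bond order in the drawn multiple bonds. C8-N4 is a triple bond on the left and drops to a double bond in the product. N3-C1 is also a triple bond on the left, and it too drops to a double bond in the product. N4-O9 is drawn as a single bond on both sides of the arrow, and the drawing shows no change in it. As drawn, from left to right, this step is a 1,3-dipolar cycloaddition of a nitrile oxide to a nitrile.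

The left-hand molecule is a nitrile oxide, a chain of three reacting atoms: C8, N4 and O9. N4 carries a formal positive charge and O9 a formal negative charge. C8 bears a trifluoromethyl group, so the carbon next to C8 holds three fluorines. O9 is the open end of the chain and bears nothing further.

The right-hand molecule is a nitrile, with C1 triple-bonded to N3. C1 bears an ethylsulfonyl group, so it is joined directly to a sulfur atom that holds two oxygens and an ethyl group. N3 is the open end of this molecule and bears nothing further. The new links join unlike atoms: carbon C8 goes to nitrogen N3, and oxygen O9 goes to carbon C1.

At the saddle point the reacting atoms form a ring of five atoms: C8, N4, O9, C1 and N3.

The product is a neutral oxadiazole, with no formal charge left on N4 or O9. Its five-membered ring runs O9, N4, C8, N3, C1 and back to O9. N3 stands between the two ring carbons, and O9 stands between N4 and C1. Both groups stay where they were: the trifluoromethyl group on C8 and the ethylsulfonyl group on C1. No ring atom carries a hydrogen.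

How far a bond has come means the share that it has made of its change in Wiberg bond order between the path's two ends; energies are electronic, at B3LYP-D3(BJ)/def2-SVP, in the gas phase, counted from the complex of the two partners. 14.7 kcal/mol is the barrier, -50.8 kcal/mol the reaction energy. At the saddle point C8-N3 measures 2.01 Å (bond order 0.32) and O9-C1 measures 2.34 Å (bond order 0.19). At the saddle point the two forming bonds have come 21% of their way on the mean; its class, 59 steps computed alike, has a median of 21%, with eight of ten from 19% to 23%: this step lies inside that span. Of these steps the half with a reaction energy of -52.5 kcal/mol or under has its saddle points at a median of 20%, the other half at 22%: in this class the bonds have come less far at the saddle points of the more downhill steps; this step is of the less downhill half. Beside two other classes computed alike, from the most downhill on, each with its median reaction energy and the median of how far the bonds have come at its saddle points: this step's class, 59 steps: -52.5 kcal/mol, 21%; a loss of carbon dioxide from a beta-lactone ([2+2] cycloreversion to an alkene), 170 steps: -14.9 kcal/mol, 59%; a retro-hetero-Diels-Alder loss of sulfur dioxide from a sultine to a diene, 85 steps: +7.3 kcal/mol, 55%. In this step's class the bonds have come within 2 points of the class's median in eight of ten or more of the steps: so much to allow for on a next step of the class; less far the more downhill that next step is.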